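Start from the drawing: `CC[N+:6](=[CH2:3])[C-:7](C#N)[C:9](CC)=[O:2]>>CC[N:6]1[CH2:3][O:2][C:9](CC)=[C:7]1C#N`.

On the left, N6 carries an ethyl group and the formal positive charge, and it is double-bonded to the methylene end C3. The third neighbour of N6 is C7, which bears the formal negative charge and holds a cyano group. C7 is also joined to the carbonyl carbon C9, and C9 carries a second ethyl group and the oxygen O2. The chain thus runs C3, N6, C7, C9, O2, with C3 and O2 at its two ends.

On the right, those two ends are joined. C3-O2 is the new bond. C7-C9 rises to a double bond. N6-C3 drops to a single bond, and C9-O2 drops to a single bond. The product as drawn carries no formal charges, and the cyano group and both ethyl groups remain in place.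

As drawn, from left to right, this step is a ring closure of an acyl azomethine ylide to a 4-oxazoline.

How high is the saddle point of this step, and what is the energy of the product against the reactant? The saddle point and the minima on both sides were optimised at B3LYP-D3(BJ)/def2-SVP, and each further level in this text is a single point on those structures. The setting, unless another is named: electronic energy, B3LYP-D3(BJ)/def2-SVP, the gas phase, with a barrier measured from the reactant at its lowest located minimum. The ring closure has a 9.4 kcal/mol barrier above the reactant at its lowest located minimum, in electronic energy at B3LYP-D3(BJ)/def2-SVP in the gas phase. The way from reactant to product carries a -2.4 kcal/mol reaction energy between the reactant and the product, each at its lowest located minimum, in electronic energy at B3LYP-D3(BJ)/def2-SVP in the gas phase.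

How far do these values differ at M06-2X/6-31G(d)? The single points yield a 9.9 kcal/mol barrier above the reactant at its lowest located minimum, in electronic energy at M06-2X/6-31G(d)//B3LYP-D3(BJ)/def2-SVP in the gas phase. For the product they yield a -8.7 kcal/mol reaction energy between the reactant and the product, each at its lowest located minimum, in electronic energy at M06-2X/6-31G(d)//B3LYP-D3(BJ)/def2-SVP in the gas phase. In electronic energy in the gas phase, the change from B3LYP-D3(BJ)/def2-SVP to M06-2X/6-31G(d)//B3LYP-D3(BJ)/def2-SVP moves the barrier, counted from the reactant at its lowest located minimum, by 0.5 kcal/mol: the two values count as about the same.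

What happens when the basis set is exchanged, at M06-2X/def2-TZVP? The saddle point now stands at a 10.4 kcal/mol barrier above the reactant at its lowest located minimum, in electronic energy at M06-2X/def2-TZVP//B3LYP-D3(BJ)/def2-SVP in the gas phase. The ring closure comes with a -7.1 kcal/mol reaction energy between the reactant and the product, each at its lowest located minimum, in electronic energy at M06-2X/def2-TZVP//B3LYP-D3(BJ)/def2-SVP in the gas phase. In electronic energy in the gas phase, the change from B3LYP-D3(BJ)/def2-SVP to M06-2X/def2-TZVP//B3LYP-D3(BJ)/def2-SVP moves the barrier, counted from the reactant at its lowest located minimum, by 1.0 kcal/mol: the two values count as about the same.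

How high does the saddle point stand at PBE0-D3(BJ)/def2-SVP? Here the step has an 8.3 kcal/mol barrier above the reactant at its lowest located minimum, in electronic energy at PBE0-D3(BJ)/def2-SVP//B3LYP-D3(BJ)/def2-SVP in the gas phase. Its product lies at a -6.7 kcal/mol reaction energy between the reactant and the product, each at its lowest located minimum, in electronic energy at PBE0-D3(BJ)/def2-SVP//B3LYP-D3(BJ)/def2-SVP in the gas phase. In electronic energy in the gas phase, the change from B3LYP-D3(BJ)/def2-SVP to PBE0-D3(BJ)/def2-SVP//B3LYP-D3(BJ)/def2-SVP lowers the barrier, counted from the reactant at its lowest located minimum, by 1.1 kcal/mol.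

Two levels remain, and the question for each is the same. What does ωB97X-D/6-311+G(d,p) assign to this saddle point? The answer is an 8.0 kcal/mol barrier above the reactant at its lowest located minimum, in electronic energy at ωB97X-D/6-311+G(d,p)//B3LYP-D3(BJ)/def2-SVP in the gas phase. The product stands at a -7.1 kcal/mol reaction energy between the reactant and the product, each at its lowest located minimum, in electronic energy at ωB97X-D/6-311+G(d,p)//B3LYP-D3(BJ)/def2-SVP in the gas phase. In electronic energy in the gas phase, the change from B3LYP-D3(BJ)/def2-SVP to ωB97X-D/6-311+G(d,p)//B3LYP-D3(BJ)/def2-SVP lowers the barrier, counted from the reactant at its lowest located minimum, by 1.4 kcal/mol.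

What, finally, does ωB97X-D/def2-TZVP assign? The single points come to an 8.3 kcal/mol barrier above the reactant at its lowest located minimum, in electronic energy at ωB97X-D/def2-TZVP//B3LYP-D3(BJ)/def2-SVP in the gas phase. For the whole step they come to a -7.4 kcal/mol reaction energy between the reactant and the product, each at its lowest located minimum, in electronic energy at ωB97X-D/def2-TZVP//B3LYP-D3(BJ)/def2-SVP in the gas phase. In electronic energy in the gas phase, the change from B3LYP-D3(BJ)/def2-SVP to ωB97X-D/def2-TZVP//B3LYP-D3(BJ)/def2-SVP lowers the barrier, counted from the reactant at its lowest located minimum, by 1.1 kcal/mol.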